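The drawn structures come first: `N(C1CCN(Cc2ccccc2)CC1)C(=O)/[CH:8]=[CH:7]/c1cc(OC)c(c(c1)OC)O.[cH:9]1[cH:1]o[cH:4][cH:3]1>>O=C([C@@H:8]1[C@@H:7](c2cc(OC)c(c(OC)c2)O)[C@@H:1]2O[C@H:4]1[CH:3]=[CH:9]2)NC1CCN(Cc2ccccc2)CC1`. What can be read off them? On the left stands the substrate, whose alkene carbons are C7 and C8. C7 carries a benzene ring with a hydroxy group and two methoxy groups, and C8 carries the amide group. Beside it stands the furan, in which C1 and C4 flank the ring oxygen and C9 and C3 lie between them. On the right, C7 is joined to C1 and C8 to C4, so a new ring closes, and the oxygen bridges C1 and C4. Two bonds form: C7-C1 and C8-C4. In the drawn product C7-C8 becomes single, C1-C9 and C3-C4 drop to single bonds, and C9-C3 becomes double.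

The drawing shows a Diels-Alder reaction.

The drawing says nothing about energy or distance, so what has to be known? How high does the barrier lie, and how long are C7-C1 and C8-C4 at the transition state?

The forecaster had the structures, the changing bonds, the method and what was asked, but no number. The forecaster reasoned that the furan should be a poor diene because it would have to give up the stabilisation of its ring. The forecaster judged the amide a weak acceptor, since its nitrogen would donate into the carbonyl group. It thought that the aryl ring on C7 would raise the alkene orbitals and add conjugation that would be lost. The forecaster concluded that the barrier should be high.

For the two distances, the forecaster reasoned that the amide would polarise the alkene and make C7 the electrophilic end. It argued that the aryl group would work against this by stabilising benzylic character. The forecaster judged that the polarisation should win slightly, with C7-C1 a little shorter than C8-C4.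

Now the calculation. The neural network potential OrbMol v2 provided the energies and structures. The potential mimics ωB97M-V with def2-TZVPD. A small network taught on similar steps at the potential's target DFT level corrected both geometries and energies. Values are gas-phase electronic energy, measured from the two partners' complex.

How high, then, is the saddle point? The calculation returns an activation barrier of 28.4 kcal/mol. The blind forecast of 29.0 kcal/mol for the barrier ended up 0.6 kcal/mol too high. Only one starting arrangement and conformer of the partners was followed.

And what separates the two sides of the step? This step has a -2.1 kcal/mol reaction energy, between the path's two minima.

Next, what does the saddle point look like? GFN2-xTB yielded both the charges and the Wiberg bond orders. For the two new bonds it has C7-C1 with a bond order of 0.34 in the transition structure and C8-C4 with a bond order of 0.39. The alkene bond stands at C7-C8 with a bond order of 1.41. Within the furan ring the structure has C1-C9 with a bond order of 1.32, C9-C3 with a bond order of 1.54 and C3-C4 with a bond order of 1.30.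

Which way does charge go between the two molecules? The substrate has taken up electron density at the transition state, and the furan has given up electron density at the transition state.

What remains is the distances. For scale, the calculation yields C7-C1 measuring 1.57 Å at the product end and C8-C4 at 1.56 Å at the end of the path. Now the saddle point itself, whose optimised structure has C7-C1 at 2.15 Å in the transition structure. The guess of 2.17 Å for C7-C1 lay 0.02 Å too long. The partner bond on the other side of the ring comes with C8-C4 at 2.07 Å at the transition state. The forecast of 2.23 Å for C8-C4 came out 0.16 Å too long. The guess that C7-C1 would be a little shorter than C8-C4 did not hold, as C8-C4 is the shorter at this saddle point. The carbonyl group on the alkene lies away from the diene (exo), and the other approach is not told here.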